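`CC(=O)c1ccc([C:4](=O)[O:8]/[CH:3]=[CH:2]\[C:9](C)=[O:7])cc1>>CC(=O)c1ccc([C:4](=O)[O:7]/[C:9](C)=[CH:2]\[CH:3]=[O:8])cc1`

`CC(C)[C:4](=O)[O:8]/[CH:3]=[CH:2]\[C:9](C)=[O:7]>>CC(C)[C:4](=O)[O:7]/[C:9](C)=[CH:2]\[CH:3]=[O:8]`

Read from left to right, both reactions drawn here are of one class: each is a 1,5-shift of an acyl group between the two oxygens of an enol ester of a 1,3-dicarbonyl compound.

The single change between the two structures is the group on C4: a benzene ring carrying an acetyl group para to C4 in the 4-acetylphenyl member, and an isopropyl group in the isopropyl member. The rest of the two reactants is the same. C4 is the carbonyl carbon of an ester whose single-bonded oxygen, O8, is attached to the vinyl carbon C3. C3 is double-bonded to C2, and C2 carries C9, the carbonyl carbon of a methyl ketone with the oxygen O7. As drawn, O8 and C9 stand cis across C2-C3. In both reactions O7-C4 forms and O8-C4 breaks, so the acyl group passes from O8 to O7. In the same step C3-O8 rises to a double bond, O7-C9 drops to a single bond, C9-C2 rises to a double bond and C2-C3 drops to a single bond. The varied group is bonded directly to C4, the carbon that is joined to O8 in the reactant and to O7 in the product. Each product is again an enol ester: O7 links C4 to C9, which bears the methyl group and is double-bonded to C2, and C3 is an aldehyde carbon with O8 as its carbonyl oxygen. O7 and C3 stand cis across C9-C2.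

One set of geometries, from B3LYP-D3(BJ)/def2-SVP, serves both kinds of energy, and the harmonic frequencies come from there too; a barrier means, for both members, the height above the reactant at its lowest located minimum; gaps of 1.0 kcal/mol or less are left uncalled; the level B3LYP-D3(BJ)/def2-SVP and the gas phase hold for every barrier here; the zero-point-corrected energy is the electronic energy plus the zero-point energy of the harmonic vibrations. In electronic energy the calculation gives 18.9 kcal/mol for the 4-acetylphenyl member and 13.6 kcal/mol for the isopropyl member: the two lie 5.3 kcal/mol apart, and the isopropyl member has the lower barrier. In the zero-point-corrected energy the barrier is 17.9 kcal/mol for the 4-acetylphenyl member and 13.1 kcal/mol for the isopropyl member; between the two lies a gap of 4.8 kcal/mol, the isopropyl member being the lower. The change from electronic energy to the zero-point-corrected energy moves the 4-acetylphenyl member's barrier by -1.0 kcal/mol and the isopropyl member's by -0.5 kcal/mol; the gap between the two, counted as the isopropyl member's barrier less the 4-acetylphenyl member's, changes from -5.3 kcal/mol to -4.8 kcal/mol, by 0.5 kcal/mol. Taking the counted pairs of the class together, 311 pairs of 235 reactions, by size, the median move is 0.6 kcal/mol for a barrier and 0.2 kcal/mol for a gap, and eight gaps of ten move by 0.3 kcal/mol or less; of the 175 pairs whose gap is called in electronic energy, the order is kept in the zero-point-corrected energy by 168, turned round by none and too close to call for 7; this pair is one of those counted. Should a further pair of this class come up, the gap in electronic energy carries over to the zero-point-corrected energy as it is, within 0.3 kcal/mol in eight cases of ten; a single barrier is another matter: its median move, 0.6 kcal/mol, is at least twice the gap's, 0.2 kcal/mol; these numbers leave aside how near the harmonic treatment comes to the truth. With 0.5 kcal/mol, the move of this pair's gap lies beyond the 0.3 kcal/mol that eight of ten keep; the pair's order holds: the isopropyl member has the lower barrier in electronic energy and in the zero-point-corrected energy.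

How often such an estimate holds was counted on some computed cases of the class; for further cases it may hold less often.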